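`c1ccc([N+:6](=[CH2:4])[O-:8])cc1.C[C:1]1=[CH:2]C1`

What does one group on N6 do to the barrier of this ring closure? Here is the phenyl member: `c1ccc([N+:6](=[CH2:4])[O-:8])cc1.C[C:1]1=[CH:2]C1>>C[C@@:1]12C[C@@H:2]1[CH2:4][N:6](c1ccccc1)[O:8]2`. I read the drawing before anything else. One molecule carries C4, N6 and O8 in a row. In the phenyl member it is `C=[N+]([O-])c1ccccc1`, and in the cyclopropyl member it is `C=[N+]([O-])C1CC1`. The other partner, `C[C:1]1=[CH:2]C1`, is the same in both: a three-membered ring with the double bond C2-C1 and a methyl group on C1.

Two bonds must form: C4-C2 and O8-C1. C4-N6 drops to a single bond. C2-C1 drops to a single bond. C1, C2, C4, N6 and O8 end up in one ring of five atoms.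

Now, where is the change? The varied group stands on N6. N6 itself gets no new bond. N6 is bonded directly to C4 and to O8, and each of those two atoms takes one new bond. Each new bond starts on a neighbour of N6.

I have my questions. Does the barrier move with this swap? Which way, and by how much? What happens to C4-C2, and what happens to O8-C1? Do the charges on the reacting atoms differ? I leave these open and take them in turn.

The barrier comes before anything else, and I need its terms. Energies are given in electronic energy at ωB97M-V/def2-TZVP//B3LYP-D3(BJ)/def2-SVP in the gas phase, unless something else is named, and a barrier is counted from the separated molecules. Now I compare the two members. From the phenyl member to the cyclopropyl member the barrier in electronic energy above the separated molecules at ωB97M-V/def2-TZVP//B3LYP-D3(BJ)/def2-SVP in the gas phase goes up by 3.7 kcal/mol, from 3.2 kcal/mol to 6.9 kcal/mol. A second pair of barriers belongs here. The barrier in electronic energy above the separated molecules at B3LYP-D3(BJ)/def2-SVP in the gas phase for the phenyl member, -1.7 kcal/mol, is lower than that for the cyclopropyl member, 2.2 kcal/mol.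

Now I look at each transition state. Charges are IAO charges and bond orders are Wiberg bond orders in the IAO basis, at B3LYP-D3(BJ)/def2-SVP. The transition state is early in both members.

Then the two new bonds, one at a time. C4 is a neighbour of N6, and it meets C2. I open with C4-C2. How long is it at each saddle point? C4-C2 at the transition state of the phenyl member, 2.34 Å, is longer than that bond at the transition state of the cyclopropyl member, 2.23 Å.

Then O8-C1. O8 is the other neighbour of N6, and it meets C1, the carbon with the methyl group. Does this bond differ between the members too? O8-C1 at the transition state of the cyclopropyl member, 2.26 Å, is shorter than that bond at the transition state of the phenyl member, 2.33 Å.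

I turn to the atoms that take the new bonds: C4, O8, C2 and C1. The two members are about the same in the charge on C4, the charge on O8, the charge on C2 and the charge on C1, all at the transition state. That is the finding for the charges, and I move on.

Where does the step end for each member? The reaction energy in electronic energy between the separate, relaxed molecules of the two sides at ωB97M-V/def2-TZVP//B3LYP-D3(BJ)/def2-SVP in the gas phase for the cyclopropyl member, -58.8 kcal/mol, is higher than that for the phenyl member, -62.7 kcal/mol.

Does the C4-C2 distance at the transition state go along with the barrier in this pair? In this pair the lower barrier in electronic energy above the separated molecules at ωB97M-V/def2-TZVP//B3LYP-D3(BJ)/def2-SVP in the gas phase goes with the longer C4-C2 distance at the transition state.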